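Question: in the step `Cl[Si:7]Cl.C[SiH:1](C)c1c(F)c(F)c(F)c(F)c1F>>C[Si:1](C)(c1c(F)c(F)c(F)c(F)c1F)[SiH:7](Cl)Cl`, which bonds change, how far have they come at the transition state, and how high is the barrier?

Answer: the frontier orbitals open the reasoning, and partner A is `Cl[Si:7]Cl`, which bears Si7, and partner B is `C[SiH:1](C)c1c(F)c(F)c(F)c(F)c1F`, which bears Si1 and H1. The calculation places the HOMO of partner A at -7.5 eV at B3LYP-D3(BJ)/def2-SVP and the LUMO of partner A at -3.0 eV at B3LYP-D3(BJ)/def2-SVP. Partner B comes with the HOMO of partner B at -7.2 eV at B3LYP-D3(BJ)/def2-SVP and the LUMO of partner B at -1.2 eV at B3LYP-D3(BJ)/def2-SVP. Which pairing of an occupied orbital on one partner with the empty orbital on the other spans the smaller gap? The gap from the HOMO of partner B to the LUMO of partner A at B3LYP-D3(BJ)/def2-SVP, 4.2 eV, is smaller than the gap from the HOMO of partner A to the LUMO of partner B at B3LYP-D3(BJ)/def2-SVP, 6.2 eV.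

The step drawn here, read from left to right, is an insertion of a silylene into the Si-H bond of a hydrosilane.

Now the drawn structures. Si7 carries two chlorine atoms and has no other substituent. Si1 carries two methyl groups, a phenyl ring with five fluorine atoms, and H1. Two bonds form, Si7-Si1 and Si7-H1, and one breaks, Si1-H1. The bond orders are of Wiberg's kind, in the IAO basis and the charges are IAO charges, at B3LYP-D3(BJ)/def2-SVP. Three questions stand open: which way does charge move between the partners, how far have the bonds travelled at the saddle point, and in how many stages does the change run?

Which partner gives electrons? Partner B has given up 0.16 e of charge at the transition state, and partner A has taken up 0.16 e of charge at the transition state. How long are the three reacting bonds at the saddle point? The optimised structure has 2.41 Å for Si7-Si1 and 1.67 Å for Si7-H1 and 1.79 Å for Si1-H1 at the transition state. For the two bonds at H1, the one forming and the one breaking, Si7-H1 and Si1-H1 are about equally far along at the transition state. Where between reactant and product does the structure lie? On average the three forming and breaking bonds stand at 60% of their change in bond order at the transition state, and the saddle point is late. How many stages does the path take? Along the path the bonds change in one stage.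

With the geometry settled, the energies come next. Unless something else is named, barriers are counted from the complex of the two partners and given in electronic energy, in the gas phase, at ωB97M-V/def2-TZVP//B3LYP-D3(BJ)/def2-SVP. How high is the barrier? In the calculation the step has a barrier that comes to 21.2 kcal/mol in electronic energy above the complex of the two partners at ωB97M-V/def2-TZVP//B3LYP-D3(BJ)/def2-SVP in the gas phase. What does it cost to bend each partner into its shape for the saddle point? The electronic distortion energy of partner B at B3LYP-D3(BJ)/def2-SVP in the gas phase, 29.8 kcal/mol, is larger than that of partner A, 0.8 kcal/mol. Where does the step end? The path closes with a reaction energy that comes to -26.9 kcal/mol in electronic energy between the minima at the two ends of the path at ωB97M-V/def2-TZVP//B3LYP-D3(BJ)/def2-SVP in the gas phase.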